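Which bonds change, and between which labelled atoms, in the step `C/[CH:8]=[CH:2]\[CH2:4][O:6]/[CH:3]=[CH:9]/C1CCC1>>C[C@H:8]([CH:2]=[CH2:4])[C@H:9](C1CCC1)[CH:3]=[O:6]`?

As drawn, from left to right, this step is a Claisen-type [3,3]-sigmatropic rearrangement of an allyl vinyl or allyl aryl ether, sulfide or amine.

A methyl group sits on C8 and a cyclobutyl group on C9. C8 is double-bonded to C2 in an alkene drawn cis, and C2 is joined to the methylene carbon C4. C9 is double-bonded to C3 in an alkene drawn trans. O6 links C4 and C3, and the reactant is an open-chain ether of these two fragments. The product is an aldehyde that also carries a terminal vinyl group. C8 and C9 are neighbouring stereocentres in it: C8 bears the methyl group, a hydrogen and the vinyl group, C9 the cyclobutyl group, a hydrogen and the formyl group. The new bond C9-C8 forms, joining the outer ends of the two alkenes, and O6-C4 breaks. C3-O6 rises to a double bond, the carbonyl of the aldehyde. C4-C2 rises to a double bond, the vinyl group with its methylene end. C9-C3 drops to a single bond, and C2-C8 drops to a single bond.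

Every barrier is taken from the reactant at its lowest located minimum; barriers are told in electronic energy, at B3LYP-D3(BJ)/def2-SVP; the geometries are those optimised in the gas phase, and a solvent model enters by single-point energies on them. The transition state computed for this step is a boat. This step has a barrier of 31.0 kcal/mol in the gas phase and one of 30.1 kcal/mol in a conductor-like polarizable continuum model of toluene, and the shift is -0.9 kcal/mol. Looking at all 2,229 counted steps of this class, the shifts centre on a median of -0.6 kcal/mol, with eight of ten inside -1.1 kcal/mol to -0.1 kcal/mol; this step is one of the counted; it lies within that span. Should a further step of the class come up, take 0.6 kcal/mol off its barrier in the gas phase to estimate the one in the conductor-like model of toluene, plus or minus 0.5 kcal/mol, the span's greatest distance from the median; the margin speaks of the shift alone and leaves open whether the continuum model is right; the margin of this class is larger than half of its median shift (0.5 kcal/mol against 0.6 kcal/mol): in eight of ten counted steps the barrier shifts the same way, by -1.1 kcal/mol at one end and -0.1 kcal/mol at the other. Carried out on this step, the rule gives 31.0 kcal/mol less 0.6 kcal/mol, that is 30.4 kcal/mol; the calculation in the conductor-like model of toluene gives 30.1 kcal/mol; the two lie 0.3 kcal/mol apart, inside the margin; had nothing been taken off, 0.9 kcal/mol would lie between the two.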